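The bonds to make and break can all be read from the labelled drawing: `O=[C:4]([CH:2]=[N+:1]=[N-:3])[CH2:9]c1ccncc1>>[N:3]#[N:1].O=[C:4]=[CH:2][CH2:9]c1ccncc1`. The step drawn here, read from left to right, is a Wolff rearrangement. One bond has to be made, C9-C2, and two have to be broken, C9-C4 and C2-N1. The starting material, `[N-:3]=[N+:1]=[CH:2][C:4](=O)[CH2:9]c1ccncc1`, is a diazo ketone, and its reacting core is the carbon chain C9, C4, C2. C4 is the carbonyl carbon: it carries a doubly bonded oxygen and has single bonds to C9 and C2. C2 is the diazo carbon: it carries one hydrogen, a single bond to C4 and a double bond to N1. N1 bears the formal positive charge and is doubly bonded to the end nitrogen, N3, which bears the formal negative charge. C9 is a methylene carbon: it carries two hydrogens, its bond to C4 and a bond to a pyridine ring. That ring has six members, one of them nitrogen, and the methylene group stands para to the ring nitrogen. No bond of the ring changes in the drawing.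

C9 is bonded to C4 in the reactant and to C2 in the product, with its ring still attached: C9-C4 breaks and C9-C2 forms. C2-N1 breaks in the same step, and N1 and N3 form a separate molecule, dinitrogen, `[N:3]#[N:1]`, in which N1-N3 rises to a triple bond. C4-C2 rises to a double bond. The other product, `O=[C:4]=[CH:2][CH2:9]c1ccncc1`, is a ketene: C4 now bears just its two double bonds, one to oxygen and one to C2, while C2 bears its hydrogen and the methylene group. Neither product carries a formal charge.

B3LYP-D3(BJ)/def2-SVP, gas phase, for energies, geometries and harmonic frequencies alike; in this class one molecule passes through the saddle point, and both barriers count from the reactant at its lowest located minimum. Zero-point energy is what a molecule's vibrations keep at absolute zero; a barrier takes in its change from starting point to saddle point. 43.6 kcal/mol in electronic energy, 39.8 kcal/mol with zero-point energy: a correction of -3.8 kcal/mol. 104 reactions counted for the class: a median correction of -3.6 kcal/mol, four in five between -3.9 kcal/mol and -3.3 kcal/mol. Among these reactions a correction of -3.6 kcal/mol brought the electronic barrier to the one with zero-point energy, within a margin of 0.3 kcal/mol, in at least four cases in five. For this reaction the median correction gives 40.0 kcal/mol, the computed barrier 39.8 kcal/mol: a gap of 0.2 kcal/mol, inside the margin. On the same geometries the more reliable ωB97M-V/def2-TZVP gives this step an electronic barrier of 34.0 kcal/mol.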